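The question: in which orientation does `O=C1CC[N+:2](=[CH2:9])[N-:6]1` add to `Fc1cc(F)cc(C[C:1]#[CH:3])c1`, and what barrier does each orientation have?

In the ring compound, a five-membered ring, N2 carries the positive charge and is doubly bonded to the exocyclic methylene carbon C9. N6 carries the negative charge, is bonded directly to N2 and stands next to the ring carbonyl carbon. In the alkyne, C1 and C3 are the two ends of the triple bond. C3 bears a hydrogen. C1 bears a methylene group that links it to a difluorinated benzene ring.

Two bonds must form, and the alkyne can offer either end to C9. The substituted carbon at nitrogen path forms C9-C3 and N6-C1 and gives `O=C1CC[N:2]2[CH2:9][CH:3]=[C:1](Cc3cc(F)cc(F)c3)[N:6]12`. The substituted carbon at carbon path forms C9-C1 and N6-C3 and gives `O=C1CC[N:2]2[CH2:9][C:1](Cc3cc(F)cc(F)c3)=[CH:3][N:6]12`. C9-N2 drops to a single bond and C1-C3 to a double bond on both paths.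

From the structures one would expect the highest occupied orbital of the ring compound to have its largest coefficient on N6. One would also expect N6 to be its most nucleophilic atom. The forecaster reasoned, probably mistakenly, that the lowest unoccupied orbital of the alkyne would have its larger lobe on C3; an alkyl-type group usually puts that lobe on the substituted carbon, C1. It reasoned that C3 would also be the more electrophilic end, though that end is probably C1 instead. The forecaster reasoned that N6 should bond to C3 and that C1 should bond to C9. The forecaster expected that the substituted carbon at carbon path would have the lower barrier. The forecaster judged that the substituent on the alkyne would donate only modestly, so the gap should be moderate.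

The level is ωB97M-V/def2-TZVP//B3LYP-D3(BJ)/def2-SVP in the gas phase, the energies are given in electronic energy and a barrier is counted from the separated molecules, unless something else is named. Now the orientation. The blind forecast that the substituted carbon at carbon path would have the lower barrier does not hold: the barrier in electronic energy above the separated molecules at ωB97M-V/def2-TZVP//B3LYP-D3(BJ)/def2-SVP in the gas phase on the substituted carbon at carbon path, 9.4 kcal/mol, is higher than that on the substituted carbon at nitrogen path, 6.8 kcal/mol. The blind forecast of 2.5 kcal/mol for the gap by which the substituted carbon at carbon path would lie below the other, both barriers taken in electronic energy above the separated molecules at ωB97M-V/def2-TZVP//B3LYP-D3(BJ)/def2-SVP in the gas phase, came out 5.1 kcal/mol too large. In the calculation, the barrier in electronic energy above the separated molecules at ωB97M-V/def2-TZVP//B3LYP-D3(BJ)/def2-SVP in the gas phase of the substituted carbon at carbon path lies 2.6 kcal/mol above that of the substituted carbon at nitrogen path. The substituted carbon at nitrogen path is favoured over the substituted carbon at carbon path, of the paths computed.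

What do the two transition states look like? The transition state is early in both paths. For the new bonds, bond orders are Wiberg bond orders in the IAO basis, at B3LYP-D3(BJ)/def2-SVP. Of the two optimised saddle points, one has lengths of 2.13 Å for C9-C3 and 2.42 Å for N6-C1 at the transition state of the substituted carbon at nitrogen path. Its new bonds have come this far: C9-C3 has covered 36% of the way to its product bond order, and N6-C1 has covered 19% of the way to its product bond order. Setting the two bonds side by side, at the transition state of the substituted carbon at nitrogen path, N6-C1 is less advanced than C9-C3.

The other saddle point has lengths of 2.20 Å for C9-C1 and 2.22 Å for N6-C3 at the transition state of the substituted carbon at carbon path. Here the bond orders give a second pair of figures: C9-C1 has covered 33% of the way to its product bond order, and N6-C3 has covered 26% of the way to its product bond order.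

Then the two products. The reaction energy in electronic energy between the separate, relaxed molecules of the two sides at ωB97M-V/def2-TZVP//B3LYP-D3(BJ)/def2-SVP in the gas phase on the substituted carbon at nitrogen path, -61.7 kcal/mol, is lower than that on the substituted carbon at carbon path, -59.5 kcal/mol.

Last comes the functional used for the geometries, taken on its own: the barrier in electronic energy above the separated molecules at B3LYP-D3(BJ)/def2-SVP in the gas phase on the substituted carbon at nitrogen path, 0.7 kcal/mol, is lower than that on the substituted carbon at carbon path, 5.0 kcal/mol.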